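How high is the barrier for this step, and what does its transition state look like, if we reason from the structures first?

Take it slowly, and begin with what the forecaster could see, and what it could not. It had the drawn structures and the bonds that change, and it had no number from any calculation. You can share that view: `[C@H]([NH2+:8][C@:1]([O-:4])(OC(C)(C)C)Oc1ccccc1)(C[C@@H](C(O)=O)N)C[C@H]1O[C@H]([C@H](O)[C@@H]1O)n1cnc2c(ncnc12)N.c1ccc[nH:3][c:6]1=[O:7]>>OC(=O)[C@@H](N)C[C@@H](C[C@H]1O[C@H]([C@H](O)[C@@H]1O)n1c2ncnc(c2nc1)N)[NH:8][C@:1]([OH:4])(OC(C)(C)C)Oc1ccccc1.[c:6]1([OH:7])cccc[n:3]1`.

Read the left side first. C1 bears a tert-butoxy group, a phenoxy group, O4 and N8. O4 carries a formal negative charge, and N8 carries a formal positive charge. The pyridone is a six-membered ring, with H3 on N3 and a double bond drawn from C6 to O7. Two bonds form, O4-H3 and H8-O7, and two break, N8-H8 and N3-H3. On the right side, O4 and O7 carry the hydrogens, and neither N8 nor O4 bears a formal charge.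

The change drawn is a proton relay by way of 2-pyridone which converts a zwitterionic tetrahedral adduct into the neutral one.

The forecaster reasoned that the charge-separated adduct should be very high in energy in the gas phase. It expected the neutralising of the two centres to release a great deal of energy. The forecaster concluded that this release should keep the barrier down. It expected zero-point loss in the moving protons to reduce the barrier further. The forecaster judged O4 to be by far the strongest base present. It expected the bond from O4 to H3 to be substantially formed at the transition state, though somewhat stretched. It expected N8-H8 to be only moderately elongated, because O7 should become strongly basic only with the loss of the proton on the ring nitrogen.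

Now let us take the calculation one item at a time.

The energies and structures rest on OrbMol v2, a neural network potential. Numbers mean gas-phase free energy (low modes treated after Grimme, at 298 K and 1 atm), counted from the minimum on the reactant side; at the reactant end the molecules lie together as one complex.

This step has a barrier that comes to 2.7 kcal/mol. The blind guess of 3.0 kcal/mol for the barrier was 0.3 kcal/mol too high. Comparing its two sides, the calculation also has a 0.0 kcal/mol reaction energy between the two end minima, the products lying together as one complex. At this level, and between these two minima, the large release of energy that the forecaster expected does not appear. Only one starting conformer and arrangement of the partners was followed.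

Next comes the geometry, beginning with the two bonds at the pyridone. For the proton on N3, the computation yields an N3-H3 length of 1.04 Å in the path's first minimum and N3-H3 measuring 1.38 Å in the transition state. For the proton arriving on O7, it has an H8-O7 separation of 1.00 Å at the product end and H8-O7 measuring 1.43 Å in the transition state.

To compare the bonds on one scale, we need one more definition. The Wiberg bond orders were computed with GFN2-xTB. The pyridone shows an N3-H3 bond order of 0.33 at the saddle point, an H8-O7 bond order of 0.23 and an O7-C6 bond order of 1.37. The substrate shows an N8-H8 bond order of 0.65, an O4-H3 bond order of 0.53 and a C1-O4 bond order of 1.12.

Two lengths remain, both on the substrate. At N8, the optimised structures have N8-H8 of length 1.05 Å in the path's first minimum and N8-H8 measuring 1.12 Å in the transition state. The guess of 1.15 Å for N8-H8 came out 0.03 Å too long.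

Finally, look at O4, where the computed geometries give an O4-H3 length of 1.00 Å at the product end of the path and O4-H3 measuring 1.14 Å at the saddle. The forecast of 1.20 Å for O4-H3 ended up 0.06 Å too long. The potential imitates ωB97M-V/def2-TZVPD. The energy of the saddle point was lowered by three tenths of a kcal/mol, a shift fitted to DFT on like steps. Not drawn is a hydrogen bond at the start and at the saddle point, from a hydrogen on nitrogen of the substrate to a nitrogen of the substrate.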